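Notes to self, one pair: the 1,3-dioxolan-2-yl member, `c1ccc([C:5]2=[C:9](C3OCCO3)[C:1](=[O:7])[C:4](=[O:6])[O:8]2)cc1>>[O+:6]#[C-:4].c1ccc([C:5](=[O:8])[C:9](C2OCCO2)=[C:1]=[O:7])cc1`, and the trifluoroacetyl member, `O=C(C(F)(F)F)[C:9]1=[C:5](c2ccccc2)[O:8][C:4](=[O:6])[C:1]1=[O:7]>>[O+:6]#[C-:4].O=C(C(F)(F)F)[C:9]([C:5](c1ccccc1)=[O:8])=[C:1]=[O:7]`.

The pair shown is made of two reactions of a single class: from left to right as drawn, a loss of carbon monoxide from a furan-2,3-dione to an alpha-oxoketene each time.

The one change between the two structures is the group on C9: a 1,3-dioxolan-2-yl ring in the 1,3-dioxolan-2-yl member, a trifluoroacetyl group in the trifluoroacetyl member. Left-hand side, in each member: one molecule, built on a five-membered ring of O8, C4, C1, C9 and C5. C4 carries O6, C1 carries O7, and C5 carries the phenyl ring. Right-hand side: two molecules. One is carbon monoxide, made of C4 and O6. The other is an open chain in which C5 carries the phenyl ring and O8, C9 is joined to C5 and C1, and C1 ends in O7.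

Bonds, the same for both members: O8-C4 and C4-C1 are gone, so the five-membered ring is gone as well. The right-hand side joins no pair of atoms that is unjoined on the left. Between atoms joined on both sides, O8-C5 rises to a double bond, C1-C9 rises to a double bond, C9-C5 drops to a single bond, and C4-O6 rises to a triple bond.

Location of the varied group: on the left-hand side it sits on a ring atom, C9, which is an end of both C1-C9 and C9-C5 and stands next to C1, an end of the broken C4-C1. On the right-hand side it is on C9 again, the chain carbon between C1 and C5.

The four numbers rest on the structures optimised at B3LYP-D3(BJ)/def2-SVP, on which the harmonic frequencies are computed at the same level; either member's reaction energy is a difference between the separate, relaxed molecules of the two sides: right-hand side less left-hand side; lower means further towards the negative; at 1.0 kcal/mol or less apart, two reaction energies are too close to call; what is compared throughout is the reaction energy at B3LYP-D3(BJ)/def2-SVP in the gas phase; free energy is meant at 298.15 K, with each molecule as an ideal gas at 1 atm; two product molecules have more free motion than the one reactant had, and only the free energy counts that gain of entropy.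

In electronic energy the reaction energy of the 1,3-dioxolan-2-yl member is 23.4 kcal/mol and that of the trifluoroacetyl member 21.0 kcal/mol; the two differ by 2.4 kcal/mol, with the trifluoroacetyl member the lower.

In free energy the 1,3-dioxolan-2-yl member shows a reaction energy of 6.8 kcal/mol, the trifluoroacetyl member one of 4.7 kcal/mol; the trifluoroacetyl member's reaction energy is the lower of the two, by 2.1 kcal/mol.

Subtracting the 1,3-dioxolan-2-yl member's reaction energy from the trifluoroacetyl member's gives the energy of a formal exchange: the trifluoroacetyl member's reaction forwards, the 1,3-dioxolan-2-yl member's backwards.

The shifts from electronic energy to free energy are -16.6 kcal/mol (the 1,3-dioxolan-2-yl member) and -16.3 kcal/mol (the trifluoroacetyl member): the difference goes from -2.4 kcal/mol to -2.1 kcal/mol, a change of 0.3 kcal/mol.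

The count for this class covers 341 pairs built from 235 reactions: the median shift of a reaction energy is 15.7 kcal/mol in size, the median change of a difference 0.3 kcal/mol; eight in ten differences change by 0.6 kcal/mol or less; of 196 pairs with a lower member in electronic energy, that member is still the lower in free energy in 188, the other one in none, and the call is too close in 8; that count includes this pair.

On a further pair from this class, the difference in electronic energy is kept as the estimate in free energy, with 0.6 kcal/mol either way covering eight cases out of ten; in 188 of the 196 ranked pairs the lower member stays the same; one reaction energy alone shifts by 15.7 kcal/mol in the median, at least double the 0.3 kcal/mol of a difference; the accuracy of the harmonic treatment is not what these counts test.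

Carried over unchanged, this pair's difference would be off by 0.3 kcal/mol, within the 0.6 kcal/mol allowed; in electronic energy as in free energy, the lower reaction energy belongs to the trifluoroacetyl member.

How often such an estimate holds was counted on some computed cases of the class; for further cases it may hold less often.

With the geometries unchanged, a better level, ωB97M-V/def2-TZVP, gives electronic reaction energies of +15.3 kcal/mol for the 1,3-dioxolan-2-yl member and +11.0 kcal/mol for the trifluoroacetyl member. In free energy that makes -5.3 kcal/mol for the trifluoroacetyl member, which is downhill, not uphill.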